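Both reactions start from `[O-:8][N+:9]#[C:1]C(F)(F)F`, with a trifluoromethyl group on C1; C1 is bound to N9, and N9 to O8. The methoxymethyl member is drawn as `FC(F)(F)[C:1]#[N+:9][O-:8].COC[C:7]#[N:4]>>COC[c:7]1[o:8][n:9][c:1](C(F)(F)F)[n:4]1`. The oxazol-2-yl member is drawn as `FC(F)(F)[C:1]#[N+:9][O-:8].c1coc([C:7]#[N:4])n1>>FC(F)(F)[c:1]1[n:9][o:8][c:7](-c2ncco2)[n:4]1`. The two differ in the group on C7 and in nothing else.

That group stands directly on a reacting atom. O8-C7 forms at C7, C1-N4 forms at the other end of the cyano group, and the drawn product carries a ring of five atoms. In the methoxymethyl member a methylene carbon joins C7; in the oxazol-2-yl member a ring carbon lying between oxygen and nitrogen does.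

Does the change on C7 touch the barrier at all, and how much? Does it show at O8-C7, the bond on the changed atom, at C1-N4, or at a charge on one of the reacting atoms?

For the energies that come next, barriers are counted from the separated molecules; unless something else is named they are given in electronic energy, in the gas phase, at ωB97M-V/def2-TZVP//B3LYP-D3(BJ)/def2-SVP. Going from the oxazol-2-yl member to the methoxymethyl member lowers the barrier in electronic energy above the separated molecules at ωB97M-V/def2-TZVP//B3LYP-D3(BJ)/def2-SVP in the gas phase by 2.7 kcal/mol, from 14.7 kcal/mol to 12.0 kcal/mol. The calculation offers a second pair of barriers: the barrier in electronic energy above the separated molecules at B3LYP-D3(BJ)/def2-SVP in the gas phase for the methoxymethyl member, 8.9 kcal/mol, is lower than that for the oxazol-2-yl member, 11.0 kcal/mol.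

What do the two saddle points look like? As for terms, by bond order is meant the Wiberg bond order in the IAO basis, by charge the IAO charge, at B3LYP-D3(BJ)/def2-SVP. At each one, the five atoms C1, N4, C7, O8 and N9 form a ring. In the calculation, the transition state is early in both members.

The bond on the changed atom comes up next, O8-C7, and then C1-N4. How far has each come in the two members, and what charges sit on C1, O8 and C7? The two members are about the same in the share of its change in bond order that C1-N4 has made, the share of its change in bond order that O8-C7 has made, the charge on C1, the charge on O8 and the charge on C7, all at the transition state.

Where does each step end? On the computed energies, the reaction energy in electronic energy between the separate, relaxed molecules of the two sides at ωB97M-V/def2-TZVP//B3LYP-D3(BJ)/def2-SVP in the gas phase for the methoxymethyl member, -63.0 kcal/mol, is higher than that for the oxazol-2-yl member, -65.0 kcal/mol.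

Now to N4, the nitrogen of the cyano group, bound to C7 in both members. What charge does it carry at each transition state? The charge on N4 at the transition state of the methoxymethyl member, -0.22 e, is more negative than that at the transition state of the oxazol-2-yl member, -0.18 e.

Does the charge on N4 at the transition state go with the barrier in this pair?

In this pair the lower barrier in electronic energy above the separated molecules at ωB97M-V/def2-TZVP//B3LYP-D3(BJ)/def2-SVP in the gas phase goes with the more negative charge on N4 at the transition state.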